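The bonds to be made can be read straight off the drawing `c1ccc([C:6]([CH:7]=[C:8]=[O:3])=[O:2])cc1.FC(F)(F)[C:5]#[CH:10]>>FC(F)(F)[c:5]1[c:8](=[O:3])[cH:7][c:6](-c2ccccc2)[o:2][cH:10]1`: O2-C10 and C8-C5. Nothing is drawn as breaking outright. C10, the alkyne carbon that carries hydrogen, ends up on O2, the ketone oxygen on C6. C5, which carries the trifluoromethyl group, ends up on C8, the ketene carbon that keeps O3. In the drawn product, C6-C7 rises to a double bond, O2-C6 drops to a single bond and C7-C8 drops to a single bond, while the triple bond C10-C5 becomes a double bond. O2, C6, C7, C8, C5 and C10 make up a six-membered ring in the product, with the phenyl group on C6.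

As drawn, from left to right, this step is a [4+2] cycloaddition of an alpha-oxoketene with an alkyne to a 4H-pyran-4-one.

The saddle point and the minima on both sides were optimised at B3LYP-D3(BJ)/def2-SVP, and each other level is a single point on those geometries. What does each of those single points do to the barrier of this step? How high is the barrier at each level? And what reaction energy goes with each? Energies are given in electronic energy at B3LYP-D3(BJ)/def2-SVP in the gas phase, unless something else is named, and a barrier is counted from the separated molecules.

Four other levels stand beside the geometry's own. They run as one functional with a basis set, a second functional on that same basis set, and then that second functional on two further basis sets. Going from B3LYP-D3(BJ)/def2-SVP to M06-2X/6-311+G(d,p)//B3LYP-D3(BJ)/def2-SVP, in electronic energy in the gas phase, raises the barrier, counted from the separated molecules, by 7.8 kcal/mol. Next in the run, going from B3LYP-D3(BJ)/def2-SVP to ωB97X-D/6-311+G(d,p)//B3LYP-D3(BJ)/def2-SVP, in electronic energy in the gas phase, raises the barrier, counted from the separated molecules, by 8.5 kcal/mol. With the first of the two further basis sets, going from B3LYP-D3(BJ)/def2-SVP to ωB97X-D/def2-SVP//B3LYP-D3(BJ)/def2-SVP, in electronic energy in the gas phase, raises the barrier, counted from the separated molecules, by 5.5 kcal/mol. With the second, going from B3LYP-D3(BJ)/def2-SVP to ωB97X-D/def2-TZVP//B3LYP-D3(BJ)/def2-SVP, in electronic energy in the gas phase, raises the barrier, counted from the separated molecules, by 9.6 kcal/mol.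

Now for the barriers themselves, with the geometry's own level at the head of the same order. In the calculation, the barrier in electronic energy above the separated molecules in the gas phase, always with the saddle point and the minima on both sides as optimised at B3LYP-D3(BJ)/def2-SVP, comes to 14.0 kcal/mol at B3LYP-D3(BJ)/def2-SVP, 21.8 kcal/mol at M06-2X/6-311+G(d,p), 22.5 kcal/mol at ωB97X-D/6-311+G(d,p), 19.5 kcal/mol at ωB97X-D/def2-SVP and 23.6 kcal/mol at ωB97X-D/def2-TZVP.

The remaining question concerns the two ends of the step. The product side comes out with a reaction energy of -68.0 kcal/mol in electronic energy between the separate, relaxed molecules of the two sides at B3LYP-D3(BJ)/def2-SVP in the gas phase. The next two levels in the run give a reaction energy of -61.4 kcal/mol in electronic energy between the separate, relaxed molecules of the two sides at M06-2X/6-311+G(d,p)//B3LYP-D3(BJ)/def2-SVP in the gas phase and a reaction energy of -60.8 kcal/mol in electronic energy between the separate, relaxed molecules of the two sides at ωB97X-D/6-311+G(d,p)//B3LYP-D3(BJ)/def2-SVP in the gas phase. The run closes with a reaction energy of -69.4 kcal/mol in electronic energy between the separate, relaxed molecules of the two sides at ωB97X-D/def2-SVP//B3LYP-D3(BJ)/def2-SVP in the gas phase and a reaction energy of -60.8 kcal/mol in electronic energy between the separate, relaxed molecules of the two sides at ωB97X-D/def2-TZVP//B3LYP-D3(BJ)/def2-SVP in the gas phase.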